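Here are the bonds that form and break in this cobalt step, for your notes on the catalytic cycle: `[CoH:1]<-1(<-[C-:5]#[O+])(<-[C-]#[O+])(<-[C-]#[O+])<-[CH:3](C[C@H](N[C@H](CO)c2ccccc2)c2ccc3ccccc3n2)=[CH2:2]1>>[Co:1](<-[C-:5]#[O+])(<-[C-]#[O+])(<-[C-]#[O+])[C@@H:3]([CH3:2])C[C@H](N[C@H](CO)c1ccccc1)c1ccc2c(cccc2)n1`. C2-H1 forms, and Co1-H1 and Co1-C2 pass into an agostic contact. What happens here is a hydride shift from cobalt to the end carbon of a bound alkene. In the starting complex Co1 carries three carbon monoxide ligands, along with the hydride H1 and the side-on alkene C3-C2. The chain on C3 ends in a quinoline ring and a secondary amine whose other carbon holds a phenyl ring and a hydroxymethyl group. The end product as drawn is a cobalt alkyl, in which C3 alone stays on Co1 and C2 has become a methyl group. At the start the alkene is already lined up with the bond from Co1 to H1. OrbMol v2 (a neural network potential) gave both energies and geometries; OrbMol v2 approximates ωB97M-V/def2-TZVPD, and a small network taught at this level on like steps corrected both geometries and energies. All three points were calculated as singlets.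

The forecaster was given the drawing, the kind of step, the method and a note on the starting form, and no number. The forecaster read the start as an electron-rich, saturated metal centre and reasoned that little reorganisation was needed, with H1 only having to slide onto C2 while C3 tightened its bond to the metal. It judged hydride migration on cobalt to be typically very easy, since the round hydrogen orbital can bond to both centres at once, and it expected a small barrier. It placed that barrier slightly above the one for an unsubstituted alkene, reasoning that the branched outcome forced the metal onto the substituted carbon C3, where the bulky chain crowded the carbonyls. It expected the bond from Co1 to C5 to gain modestly as the hydride left. It pictured the end as an unsaturated alkyl with an open site, probably eased by the new methyl group through C2-H1. It weighed a gained carbon-hydrogen bond and a kept metal-carbon bond against the lost alkene pi bond and metal-hydrogen bond, and judged the net change mildly downhill, limited by the crowding of the secondary alkyl and the lost electron count. For the saddle point it expected an early to central position, with the hydride staying near cobalt, Co1-H1 stretched only slightly and C2-H1 still long.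

Energies are gas-phase electronic energy, counted from the starting minimum. The calculation returns a saddle point 1.2 kcal/mol above the start. One starting conformer underlies the barrier. The guess of 5.0 kcal/mol for the barrier ended up 3.8 kcal/mol too high. One barrier of the step, forward or back, is near the method's error. The step ends 7.1 kcal/mol below its start, and the guess of -7.0 kcal/mol for end minus start proved 0.1 kcal/mol too high.

Now the geometry. C2-H1 goes from 1.68 Å at the transition state to 1.17 Å at the end, and the forecast of 1.70 Å for C2-H1 at the saddle turned out 0.02 Å too long. At the start Co1-H1 is 1.48 Å, at the transition state 1.49 Å, at the end 1.74 Å. The guess of 1.54 Å for Co1-H1 in the transition structure proved 0.05 Å too long. At the saddle point Co1-C2 reads 2.13 Å; it is 2.21 Å at the start and 2.20 Å at the end. At the transition state C3-C2 stands at 1.39 Å; it is 1.36 Å at the start and 1.50 Å at the end, and at the transition state Co1-C3 is 2.10 Å, at the end 1.97 Å. The angle C3-Co1-H1 is 90° in the transition structure, and the angle Co1-H1-C2 is 84° at the saddle point. At the end H1 and C2 are held by Co1 in an agostic contact that is not drawn. At the start C5 stands opposite H1 on Co1, and at the end it stands beside H1.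

Keep the limits in view if you reuse this step. Zero-point energy is missing from the electronic energies, while a hydrogen moves in this step. One arrangement of the ligands was computed. No other reactive group of the molecule was tested. Only this one step of the cycle was computed. Which carbon ends on cobalt was set by the drawing and not found by the calculation.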